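Student: In this double proton transfer, where along the path do the two hydrogens actually move, and how high is the top?

Let us begin at the reactant end, with both molecules still as drawn. One partner is `CC[N@@H+:2](O)[O-:1]`. Its nitrogen N2 carries an ethyl group, a hydroxyl group, the hydrogen H2 and the oxygen O1; N2 has a formal positive charge and O1 a formal negative one. The other partner is `N[OH:7]`, in which the oxygen O7 holds the hydrogen H7 and is joined to an amino group. The products are `CC[N:2](O)[OH:1]` and `N[OH:7]`. Comparing the two sides tells us which bonds are involved. O1-H7 forms and H7-O7 breaks, so H7 passes from the small partner to the negatively charged oxygen. N2-H2 breaks and O7-H2 forms, so H2 passes from nitrogen to the oxygen that has given H7 away. The small partner comes out with the same constitution it had going in, only with a different hydrogen on O7, while the other partner ends without formal charges and with two hydroxyl groups on N2.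

That leaves your question in three parts. Where on the path is the transition state? How high is it? And for the hydrogen H7, does the new bond grow while the old one gives way, or does one event wait for the other?

Two conventions are needed for the numbers that come now. On energies, barriers are counted from the complex of the two partners; unless something else is named they are given in electronic energy, in the gas phase, at B3LYP-D3(BJ)/def2-SVP. On bonding, the bond orders are of Wiberg's kind, in the IAO basis and the charges are IAO charges.

Now walk along the path and look at a point on the way up. Watch each hydrogen between its two neighbours, H7 between O7 and O1, H2 between N2 and O7: at 26% of the stretch of the path in which the bonds change the electronic energy at B3LYP-D3(BJ)/def2-SVP in the gas phase is 5.7 kcal/mol above the complex of the two partners, with O7-H2 at 1.65 Å (bond order 0.12), O1-H7 at 1.46 Å (0.23), N2-H2 at 1.05 Å (0.75), H7-O7 at 1.03 Å (0.65).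

Next, look for the top. In the calculation, the transition state lies at 44% of the stretch of the path in which the bonds change. The height there comes out as a 12.9 kcal/mol barrier in electronic energy above the complex of the two partners at B3LYP-D3(BJ)/def2-SVP in the gas phase. A single-point energy on the same geometries yields a 15.6 kcal/mol barrier in electronic energy above the complex of the two partners at ωB97M-V/def2-TZVP//B3LYP-D3(BJ)/def2-SVP in the gas phase.

For the shape of the whole route, the path runs in one stage. As for the hydrogen H7 and its two oxygen neighbours, along the path O1-H7 and H7-O7 change together.

Finally, go to the product end and look at the same four distances again, asking which heavy atom now holds each hydrogen: at 96% of the stretch of the path in which the bonds change the electronic energy at B3LYP-D3(BJ)/def2-SVP in the gas phase is 2.0 kcal/mol below the complex of the two partners, with O7-H2 at 1.02 Å (bond order 0.70), O1-H7 at 0.99 Å (0.77), N2-H2 at 1.65 Å (0.18), H7-O7 at 1.82 Å (0.09).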